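Two bonds have to be made in `CS(=O)(=O)[N:7]=[N+:3]=[N-:5].COC(=O)O[CH:1]=[CH2:8]>>COC(=O)O[C@H:1]1[N:7](S(C)(=O)=O)[N:3]=[N:5][CH2:8]1`: the new bond N7-C1 and the new bond N5-C8. As drawn, no bond breaks. N7-N3 drops to a single bond, and C1-C8 drops to a single bond.

As drawn, from left to right, this step is a 1,3-dipolar cycloaddition of an azide to an alkene.

Which end of the azide meets which end of the alkene? The drawing settles this. N7 carries the sulfonyl group and joins C1, the carbon that carries the carbonate oxygen. N5, the terminal nitrogen, joins C8, the methylene end.

Where do the energies of this step come from? The saddle point and the minima on both sides were optimised at B3LYP-D3(BJ)/def2-SVP, and every other level is a single point on those geometries. At the saddle point the reacting atoms N7, N3, N5, C8 and C1 form a ring of five atoms.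

That leaves three open questions. How high is the barrier at the level of the geometry, what do the other levels give for this same saddle point, and how far does each value stand from the one at the geometry's own level?

Unless something else is named, an energy here is an electronic energy at B3LYP-D3(BJ)/def2-SVP in the gas phase and a barrier is counted from the separated molecules. For this step the calculation finds a barrier of 7.3 kcal/mol at B3LYP-D3(BJ)/def2-SVP in the gas phase, in electronic energy, above the separated molecules.

What do other basis sets give? Taking them one after another, a single point on the saddle point yields a barrier of 6.4 kcal/mol at B3LYP-D3(BJ)/6-31G(d)//B3LYP-D3(BJ)/def2-SVP in the gas phase, in electronic energy, above the separated molecules. The next basis set in line yields a barrier of 14.3 kcal/mol at B3LYP-D3(BJ)/def2-TZVP//B3LYP-D3(BJ)/def2-SVP in the gas phase, in electronic energy, above the separated molecules.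

And the other functionals? The next single point comes out at a barrier of 15.6 kcal/mol at B3LYP/6-31G(d)//B3LYP-D3(BJ)/def2-SVP in the gas phase, in electronic energy, above the separated molecules. Another functional gives a barrier of 11.5 kcal/mol at M06-2X/6-31G(d)//B3LYP-D3(BJ)/def2-SVP in the gas phase, in electronic energy, above the separated molecules. The last of the levels gives a barrier of 13.7 kcal/mol at PBE0-D3(BJ)/def2-TZVP//B3LYP-D3(BJ)/def2-SVP in the gas phase, in electronic energy, above the separated molecules.

How much energy separates the two sides of the step? The minima answer this, level by level and in the same order. The geometry's own level gives a reaction energy of -31.5 kcal/mol at B3LYP-D3(BJ)/def2-SVP in the gas phase, in electronic energy, between the separate, relaxed molecules of the two sides. The first of the single points gives a reaction energy of -32.7 kcal/mol at B3LYP-D3(BJ)/6-31G(d)//B3LYP-D3(BJ)/def2-SVP in the gas phase, in electronic energy, between the separate, relaxed molecules of the two sides. The next one gives a reaction energy of -23.3 kcal/mol at B3LYP-D3(BJ)/def2-TZVP//B3LYP-D3(BJ)/def2-SVP in the gas phase, in electronic energy, between the separate, relaxed molecules of the two sides. Turning to the other functionals, the calculation arrives at a reaction energy of -24.0 kcal/mol at B3LYP/6-31G(d)//B3LYP-D3(BJ)/def2-SVP in the gas phase, in electronic energy, between the separate, relaxed molecules of the two sides. Then comes a reaction energy of -38.1 kcal/mol at M06-2X/6-31G(d)//B3LYP-D3(BJ)/def2-SVP in the gas phase, in electronic energy, between the separate, relaxed molecules of the two sides. The list closes with a reaction energy of -32.1 kcal/mol at PBE0-D3(BJ)/def2-TZVP//B3LYP-D3(BJ)/def2-SVP in the gas phase, in electronic energy, between the separate, relaxed molecules of the two sides.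

How far, then, does each barrier stand from the value at the geometry's own level? The basis sets come up again in their order. For the saddle point of this step, going from B3LYP-D3(BJ)/def2-SVP to B3LYP-D3(BJ)/6-31G(d)//B3LYP-D3(BJ)/def2-SVP, in electronic energy in the gas phase, moves the barrier, counted from the separated molecules, by 0.9 kcal/mol: the two values count as about the same. Next, going from B3LYP-D3(BJ)/def2-SVP to B3LYP-D3(BJ)/def2-TZVP//B3LYP-D3(BJ)/def2-SVP, in electronic energy in the gas phase, raises the barrier, counted from the separated molecules, by 7.0 kcal/mol.

The functionals remain. For the same saddle point, going from B3LYP-D3(BJ)/def2-SVP to B3LYP/6-31G(d)//B3LYP-D3(BJ)/def2-SVP, in electronic energy in the gas phase, raises the barrier, counted from the separated molecules, by 8.3 kcal/mol. Then, going from B3LYP-D3(BJ)/def2-SVP to M06-2X/6-31G(d)//B3LYP-D3(BJ)/def2-SVP, in electronic energy in the gas phase, raises the barrier, counted from the separated molecules, by 4.2 kcal/mol. The last comparison is this one: going from B3LYP-D3(BJ)/def2-SVP to PBE0-D3(BJ)/def2-TZVP//B3LYP-D3(BJ)/def2-SVP, in electronic energy in the gas phase, raises the barrier, counted from the separated molecules, by 6.4 kcal/mol.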